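Question: by which of two ring cleavages does the chlorinated four-membered lactone `O=[C:8]1[O:9][CH2:5][C@H:2]1Cl` fall apart, and how high does each barrier lie?

Begin with the drawn structure. The ring holds four atoms: C2, C5, O9 and C8. C2 carries the chlorine atom and sits next to the carbonyl carbon C8. C5 is a methylene group bonded to the ring oxygen O9. C8 bears the carbonyl oxygen outside the ring and is bonded to O9 inside it.

A four-membered ring can be cut across in two ways. In the loss of a ketene, `O=[C:8]1[O:9][CH2:5][C@H:2]1Cl>>O=[C:8]=[CH:2]Cl.[O:9]=[CH2:5]`, C2-C5 breaks and O9-C8 breaks, while C2-C8 rises to a double bond and C5-O9 rises to a double bond. In the loss of carbon dioxide, `O=[C:8]1[O:9][CH2:5][C@@H:2]1Cl>>O=[C:8]=[O:9].Cl[CH:2]=[CH2:5]`, C2-C8 breaks and C5-O9 breaks, while C2-C5 rises to a double bond and O9-C8 rises to a double bond. The lactones drawn for the two paths are mirror images, but either enantiomer can take either path.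

From the structures alone, the forecaster reasoned that carbon dioxide and the chloroalkene are very stable fragments. It reasoned that the descent toward them should begin soon on that path and should pull the saddle point down. The forecaster judged that a ketene and formaldehyde are poorer products, so that the saddle point leading to them should sit at greater height. The chlorine on C2 was expected to help the bond to the carbonyl carbon loosen somewhat, without reversing the order. The forecaster expected that the loss of carbon dioxide would have the clearly lower barrier.

For the energies, what follows is electronic energy at ωB97M-V/def2-TZVP on geometries from B3LYP-D3(BJ)/def2-SVP in the gas phase wherever nothing else is named, with each barrier counted from the reactant at its lowest located minimum. On the ordering of the two barriers, the blind forecast that the loss of carbon dioxide path would have the lower barrier holds: the barrier in electronic energy above the reactant at its lowest located minimum at ωB97M-V/def2-TZVP//B3LYP-D3(BJ)/def2-SVP in the gas phase on the loss of carbon dioxide path, 44.9 kcal/mol, is lower than that on the loss of a ketene path, 59.1 kcal/mol. As to the distance between them, the blind forecast of 10.0 kcal/mol for the gap by which the loss of carbon dioxide path would lie below the other, both barriers taken in electronic energy above the reactant at its lowest located minimum at ωB97M-V/def2-TZVP//B3LYP-D3(BJ)/def2-SVP in the gas phase, came out 4.2 kcal/mol too small.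

The calculation's verdict is that the loss of carbon dioxide path is favoured over the loss of a ketene path, of the paths computed, and the barrier in electronic energy above the reactant at its lowest located minimum at ωB97M-V/def2-TZVP//B3LYP-D3(BJ)/def2-SVP in the gas phase of the loss of carbon dioxide path lies 14.2 kcal/mol below that of the loss of a ketene path. For the products, the reaction energy in electronic energy between the separate, relaxed molecules of the two sides at ωB97M-V/def2-TZVP//B3LYP-D3(BJ)/def2-SVP in the gas phase on the loss of a ketene path, 41.6 kcal/mol, is higher than that on the loss of carbon dioxide path, -14.2 kcal/mol.

Now to what sets the two saddle points apart. Here bond orders are Wiberg bond orders in the IAO basis and charges are IAO charges, at B3LYP-D3(BJ)/def2-SVP. How far have the breaking bonds come? In the calculation the mean share of their change in bond order that the two breaking bonds have made at the transition state of the loss of a ketene path, 66%, is larger than that at the transition state of the loss of carbon dioxide path, 59%. On position along the path, the transition state of the loss of a ketene path is late, whereas the transition state of the loss of carbon dioxide path is central. Do the two cleavages of each path keep pace? The optimised saddle points show that the synchronicity at the transition state of the loss of carbon dioxide path, 0.84, is smaller than that at the transition state of the loss of a ketene path, 0.92, and C5-O9 is further along than C2-C8 at the transition state of the loss of carbon dioxide path.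

The ring oxygen and the carbonyl carbon come next: the charge on O9 at the transition state of the loss of carbon dioxide path, -0.46 e, is more negative than that at the transition state of the loss of a ketene path, -0.35 e, and the charge on C8 at the transition state of the loss of a ketene path, 0.44 e, is more negative than that at the transition state of the loss of carbon dioxide path, 0.60 e. At the methylene carbon, the charge on C5 at the transition state of the loss of carbon dioxide path, -0.05 e, is more negative than that at the transition state of the loss of a ketene path, 0.09 e.

What remains is the chlorine-bearing carbon. Which charge on C2 goes with the lower barrier?

In this pair the lower barrier in electronic energy above the reactant at its lowest located minimum at ωB97M-V/def2-TZVP//B3LYP-D3(BJ)/def2-SVP in the gas phase goes with the less negative charge on C2 at the transition state.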